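What does the step `O=[C:4]=[CH:5]C(F)(F)F.CC(C)[C:6](C)=[C:8]=O>>CC(C)[C@:6]1(C)[C:4](=O)[C@@H:5](C(F)(F)F)[C:8]1=O` do to its labelled atoms, and what barrier does the calculation give for it?

Each of the two molecules on the left holds a chain of two carbons and an oxygen, joined by two double bonds. In `O=[C:4]=[CH:5]C(F)(F)F`, C5 carries one hydrogen and a trifluoromethyl group, and its double-bonded neighbour C4 carries the oxygen and nothing else. In `CC(C)[C:6](C)=[C:8]=O`, C6 carries a methyl group and an isopropyl group and bears no hydrogen, and its double-bonded neighbour C8 carries the oxygen and nothing else. C4 and C8 are thus the carbonyl carbons, and C5 and C6 are the substituted ends.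

As drawn, from left to right, this step is a [2+2] cycloaddition of two ketenes to a cyclobutane-1,3-dione.

Two bonds form, and each joins a carbonyl carbon of one molecule to the substituted end of the other. C5-C8 links C5, with its trifluoromethyl group, to the carbonyl carbon of the other ketene. C4-C6 links the carbonyl carbon of the trifluoromethyl ketene to C6, with its methyl and isopropyl groups. The C5-C4 double bond drops to a single bond, and the C6-C8 double bond drops to a single bond. The carbon-oxygen double bonds at C4 and C8 are drawn on both sides of the arrow.

The product `CC(C)[C@:6]1(C)[C:4](=O)[C@@H:5](C(F)(F)F)[C:8]1=O` has a new four-membered ring, with C4 and C8 across the ring from each other and C5 and C6 likewise. C5 and C6 are drawn as stereocentres.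

Barriers from the separated molecules, in electronic energy, in the gas phase, on geometries optimised at B3LYP-D3(BJ)/def2-SVP. Between M06-2X/def2-TZVP and ωB97M-V/def2-TZVP this step's barrier moves by -0.7 kcal/mol: from 30.9 kcal/mol to 30.2 kcal/mol. Of its class 99 steps are computed alike: for them that move has a median of -0.4 kcal/mol, and eight of ten lie between -1.3 kcal/mol and +0.2 kcal/mol: this step lies inside that span. A small median move, -0.4 kcal/mol: what counts on a next step of this class computed alike is the allowance, 0.9 kcal/mol around the barrier at M06-2X/def2-TZVP with the median added: it held in eight of ten or more of these steps. For this step the sum is 30.5 kcal/mol and the barrier at ωB97M-V/def2-TZVP 30.2 kcal/mol: 0.3 kcal/mol apart, within the allowance; taken as it is, the barrier at M06-2X/def2-TZVP misses that at ωB97M-V/def2-TZVP by 0.7 kcal/mol; this step is itself among the 99 steps counted.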